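Start with the groups around the reacting atoms in `C/[N+:8]([CH2-:1])=[CH:7]/[C:6](C)=O.CO[C:4](C)=[CH2:3]>>CO[C@@:4]1(C)[CH2:1][N:8](C)[C@@H:7]([C:6](C)=O)[CH2:3]1`. As drawn, from left to right, this step is a 1,3-dipolar cycloaddition of an azomethine ylide to an alkene. What sits on the ylide? N8 carries the positive charge and a methyl group, C1 is a methylene end with the negative charge, and C7 bears one hydrogen and an acetyl group, attached through C6. And on the alkene? C4 carries a methoxy group and a methyl group, and C3 is a methylene end. Which atoms pair up? Read the labels: C7-C3 forms, joining the carbon with the acetyl group to the methylene end of the alkene, and C1-C4 forms, joining the methylene end of the ylide to the carbon with the methoxy group. C3-C4 drops to a single bond. What do you have in the product? You have a new five-membered ring of C1, C4, C3, C7 and N8, in which N8 is a neutral amine nitrogen with three single bonds, and C4 and C7 are now stereocentres. Measured from the separated molecules, the two barriers share one level, B3LYP-D3(BJ)/def2-SVP in the gas phase, which also gave geometries and harmonic frequencies; in this class two molecules meet at the saddle point. A barrier with zero-point energy is the electronic barrier plus the change in the energy that vibrations retain at absolute zero. A barrier of 9.1 kcal/mol with zero-point energy stands beside this step's electronic barrier of 7.7 kcal/mol: the correction is +1.4 kcal/mol. Counted over 170 of the class's steps, the correction has a median of +1.5 kcal/mol; the middle four fifths reach from +1.1 kcal/mol to +1.9 kcal/mol; the step told here lies inside that range. To estimate a further step of this class, add 1.5 kcal/mol to its electronic barrier and expect to be within 0.4 kcal/mol, as for at least four in five counted steps. Applied here the rule yields 9.2 kcal/mol, the calculation 9.1 kcal/mol; that leaves 0.1 kcal/mol, which is inside the margin.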